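Which bonds change between the labelled atoms in the step `O=[C:8]1[CH2:5][CH2:2][N:7]1c1ccc(C(F)(F)F)cc1>>O=[C:8]=[N:7]c1ccc(C(F)(F)F)cc1.[CH2:5]=[CH2:2]`, and how does its barrier stand between two kinds of calculation and beside the other steps of its class?

In the reactant `O=[C:8]1[CH2:5][CH2:2][N:7]1c1ccc(C(F)(F)F)cc1`, N7 carries a phenyl ring, and that ring bears a trifluoromethyl group para to N7. C8, the neighbour of N7, carries a doubly bonded oxygen, and N7 and C8 together make up an amide unit. C5 and C2 are unsubstituted methylene groups, each with two hydrogens. These four atoms are joined in a four-membered ring in the sequence N7, C8, C5, C2.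

The step drawn here, read from left to right, is a [2+2] cycloreversion of a beta-lactam to an alkene and an isocyanate.

Two bonds of the ring break, and they lie opposite each other in it. C5-C8 joins a methylene carbon to the carbonyl carbon, and C2-N7 joins the other methylene carbon to the nitrogen. The one molecule thereby comes apart into two. C5-C2 rises to a double bond, and C5 and C2 now make up the ethene molecule `C=C`. N7-C8 rises to a double bond in `O=[C:8]=[N:7]c1ccc(C(F)(F)F)cc1`, where C8 now bears two double bonds, one to its oxygen and one to N7, and N7 is bonded to C8 and to the phenyl ring alone.

Counted from the reactant at its lowest located minimum: electronic energies, gas phase, geometries from B3LYP-D3(BJ)/def2-SVP throughout. At B3LYP-D3(BJ)/def2-SVP this step's barrier is 58.2 kcal/mol, at B3LYP-D3(BJ)/def2-TZVP 53.2 kcal/mol: a move by -5.0 kcal/mol. Eight of ten of the 43 steps of its class computed alike show a move between -5.3 kcal/mol and -4.2 kcal/mol, with a median of -4.8 kcal/mol: this step lies inside that span. For a next step of this class computed alike, add the class's median to its barrier at B3LYP-D3(BJ)/def2-SVP and allow 0.6 kcal/mol either way for the barrier at B3LYP-D3(BJ)/def2-TZVP: in the class itself that held for eight of ten or more of the steps. Left as it stands, this step's 58.2 kcal/mol at B3LYP-D3(BJ)/def2-SVP lies 5.0 kcal/mol from its barrier at B3LYP-D3(BJ)/def2-TZVP; with the median added the sum reads 53.4 kcal/mol and misses by 0.2 kcal/mol: within the allowance. This step belongs to the 43 steps counted.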